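`CCC(=O)[C:5]1=[CH:8][O:3][C:4]1(C)C`

One group differs between the two reactants: C5 carries a propanoyl group in `CCC(=O)[C:5]1=[CH:8][O:3][C:4]1(C)C` and a cyclobutyl group in `C[C:4]1(C)[O:3][CH:8]=[C:5]1C1CCC1`. Each molecule is built on a four-membered ring with one oxygen atom in it, and that ring is the same in both. The propanoyl member opens as `CCC(=O)[C:5]1=[CH:8][O:3][C:4]1(C)C>>CCC(=O)[C:5]([CH:8]=[O:3])=[C:4](C)C`, the cyclobutyl member as `C[C:4]1(C)[O:3][CH:8]=[C:5]1C1CCC1>>C[C:4](C)=[C:5](C1CCC1)[CH:8]=[O:3]`. O3-C4 breaks, O3-C8 rises to a double bond, C5-C4 rises to a double bond, and C8-C5 drops to a single bond. The varied group stands on C5, and C5 is bonded to C4. That places the group next to the breaking bond, on the atom shared by C5-C4 and C8-C5.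

What has to be known before anything is claimed for this group? Does it alter the barrier, and by how much? What differs at the saddle point where O3-C4 is breaking? Where does each step end?

The barrier comes first, and a barrier needs a stated convention. The setting, unless another is named: electronic energy, ωB97M-V/def2-TZVP//B3LYP-D3(BJ)/def2-SVP, the gas phase; a barrier is measured from the reactant at its lowest located minimum. In the calculation, going from the propanoyl member to the cyclobutyl member raises the barrier in electronic energy above the reactant at its lowest located minimum at ωB97M-V/def2-TZVP//B3LYP-D3(BJ)/def2-SVP in the gas phase by 6.6 kcal/mol, from 23.5 kcal/mol to 30.1 kcal/mol. A single level is thin ground for a claim. What of the level that supplied the geometries? The barrier in electronic energy above the reactant at its lowest located minimum at B3LYP-D3(BJ)/def2-SVP in the gas phase for the cyclobutyl member, 26.4 kcal/mol, is higher than that for the propanoyl member, 19.7 kcal/mol.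

An energy gap says nothing yet about the saddle points themselves. For those, bonds and charges have to be looked at, and by bond order is meant the Wiberg bond order in the IAO basis, by charge the IAO charge, at B3LYP-D3(BJ)/def2-SVP. The bond to ask about is O3-C4, the one bond drawn as broken, next to the changed group. How far has it come at each saddle point? The share of its change in bond order that O3-C4 has made at the transition state of the cyclobutyl member, 56%, is smaller than that at the transition state of the propanoyl member, 63%. And where does that leave each transition state on the path? The transition state of the propanoyl member is late, and the transition state of the cyclobutyl member is central.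

A breaking bond has two ends, and each end has to be checked on its own. C4 is the carbon end. What charge does it carry at each saddle point? The charge on C4 at the transition state of the propanoyl member, 0.31 e, is more positive than that at the transition state of the cyclobutyl member, 0.27 e. O3 is the oxygen end, and there the calculation has O3 with a charge of -0.45 e at the transition state of the propanoyl member and O3 with a charge of -0.47 e at the transition state of the cyclobutyl member.

One thing remains to be known: where each ring opening ends. The reaction energy in electronic energy between the reactant and the product, each at its lowest located minimum at ωB97M-V/def2-TZVP//B3LYP-D3(BJ)/def2-SVP in the gas phase for the propanoyl member, -12.9 kcal/mol, is higher than that for the cyclobutyl member, -16.4 kcal/mol.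

Does the charge on C4 at the transition state go along with the barrier in this pair?

In this pair the lower barrier in electronic energy above the reactant at its lowest located minimum at ωB97M-V/def2-TZVP//B3LYP-D3(BJ)/def2-SVP in the gas phase goes with the more positive charge on C4 at the transition state.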